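Start with the reacting atoms as they stand on the board, and ask what each one carries: `C1CC([NH2+:8][BH3-:4])C1.C[C:3](C(F)(F)F)=[O:6]>>C1CC([NH:8][BH2:4])C1.C[C@H:3](C(F)(F)F)[OH:6]`. What sits on the nitrogen? N8 bears a cyclobutyl group, B4 and H8, and also one further hydrogen that carries no label. As drawn, N8 has a formal plus charge. And on the boron? B4 is bonded to N8 and carries three hydrogens, H4 among them, and it has a formal minus charge. Now turn to the other partner, `C[C:3](=[O:6])C(F)(F)F`. What do you find on its carbonyl carbon? C3 has a double bond to O6, a methyl group on one side and a trifluoromethyl group on the other. O6 is bonded to C3 alone.

The step drawn here, read from left to right, is a transfer of two hydrogens from an amine borane to a carbonyl group.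

Now follow the atoms from left to right, and keep your eye on the two named hydrogens. Where does H8 go? H8-N8 breaks and H8-O6 forms, so the hydrogen that stood on the nitrogen ends on the oxygen. Where does H4 go? B4-H4 breaks and H4-C3 forms, so the hydrogen from the boron ends on the carbonyl carbon. You can count them on the drawing: two bonds form and two bonds break, all in the same step. What becomes of the carbonyl group? C3-O6 drops to a single bond, and O6 now carries the former H8 as a hydroxyl group.

Look at what you have on the right. The first product is `C[C@@H:3]([OH:6])C(F)(F)F`, an alcohol. Its C3 carries four different groups: the methyl group, the trifluoromethyl group, the former H4 and the hydroxyl group, and the drawing gives it one defined configuration. The second product is `[BH2:4][NH:8]C1CCC1`. What is left on its nitrogen and boron? N8 holds the cyclobutyl group, one hydrogen and B4, and B4 holds two hydrogens. The formal charges on N8 and B4 are gone from the drawing, and both products are neutral as drawn. B4-N8 is drawn as a single bond on both sides, and the cyclobutyl group stands on N8 throughout.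

At B3LYP-D3(BJ)/def2-SVP in the gas phase: electronic energies, counted from the complex of the two partners; a bond's progress is the share made of its change in Wiberg bond order between the path's two ends. The step has a barrier of 6.2 kcal/mol and a reaction energy of -22.1 kcal/mol. At the saddle point H8-O6 measures 1.46 Å (bond order 0.23), H4-C3 measures 1.39 Å (bond order 0.41), H8-N8 measures 1.10 Å (bond order 0.66) and B4-H4 measures 1.37 Å (bond order 0.51). The 235 steps of its class, computed alike, have a median of 38% for how far the four forming and breaking bonds have come at the saddle point, and eight of ten lie between 34% and 40%; here it is 35% on the mean: this step lies at the lower edge of that span, within a point of its end. Halved at the median of their reaction energies, -17.5 kcal/mol, these steps show a median of 36% at the saddle points of the more downhill half and of 39% in the other half: in this class the bonds have come less far at the saddle points of the more downhill steps; this step is of the more downhill half. Beside two other classes computed alike, from the most downhill on, each with its median reaction energy and the median of how far the bonds have come at its saddle points: 63 steps of the kind a 1,3-dipolar cycloaddition of a nitrile imine to a nitrile: -79.2 kcal/mol, 17%; this step's own class, 235 steps: -17.5 kcal/mol, 38%; 494 steps of the kind a retro-hetero-Diels-Alder loss of carbon dioxide from a 3,6-dihydro-2-pyranone to a diene: -0.4 kcal/mol, 53%. Eight of ten or more of the steps of this step's class keep within 4 points of its median; allow for as much on a next step of the class; less far the more downhill that next step is.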